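`CC[N+:5](=[CH2:4])[O-:3].COC(=O)[C:8]#[N:7]`

A ring of five atoms, C4, N5, O3, C8 and N7, carries the bond changes of `CC[N+:5](=[CH2:4])[O-:3].COC(=O)[C:8]#[N:7]>>CC[N:5]1[CH2:4][N:7]=[C:8](C(=O)OC)[O:3]1`. As drawn, from left to right, this step is a 1,3-dipolar cycloaddition of a nitrone to a nitrile. The nitrone supplies C4, N5 and O3; the nitrile supplies N7 and C8. C4 is the methylene end, N5 bears the ethyl group, and C8 bears the ester group. Two bonds form, C4-N7 and O3-C8, and these close the ring. C4-N5 drops to a single bond. N7-C8 is drawn triple on the left and double on the right. N5 carries a formal positive charge and O3 a formal negative one on the left; on the right both atoms are neutral.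

How high is the barrier to this closure? From which point on the path is that height counted, and how does the number vary with the level of theory and with the medium? A number needs a convention: unless something else is named, an energy here is an electronic energy at ωB97M-V/def2-TZVP on geometries from B3LYP-D3(BJ)/def2-SVP in the gas phase, and a barrier is counted from the separated molecules. The calculation finds an 8.3 kcal/mol barrier in electronic energy above the separated molecules at ωB97M-V/def2-TZVP//B3LYP-D3(BJ)/def2-SVP in the gas phase.

The minimum at the reactant end of the path is the complex of the two partners, and it offers a second zero. From there the same saddle point shows a 17.9 kcal/mol barrier in electronic energy above the complex of the two partners at ωB97M-V/def2-TZVP//B3LYP-D3(BJ)/def2-SVP in the gas phase. How far apart do the two zeros lie? Counted from the complex of the two partners the barrier in electronic energy at B3LYP-D3(BJ)/def2-SVP in the gas phase is 11.7 kcal/mol higher than counted from the separated molecules. Keep basis-set superposition in mind: with a double-zeta basis, partners that sit close use each other's basis functions, so the complex and the saddle point both come out a few kcal/mol too low relative to the separated molecules.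

What becomes of the barrier when the structures stay and only the level of theory changes? Keeping the structures of the saddle point and of the minima on both sides as B3LYP-D3(BJ)/def2-SVP gave them, the barrier in electronic energy above the separated molecules in the gas phase is 5.0 kcal/mol at B3LYP-D3(BJ)/def2-SVP, 10.3 kcal/mol at B3LYP/6-31G(d), 9.7 kcal/mol at ωB97X-D/6-311+G(d,p), 10.9 kcal/mol at ωB97X-D/def2-TZVP and 8.3 kcal/mol at ωB97M-V/def2-TZVP. Shifts can be read against the first of these values. Going from B3LYP-D3(BJ)/def2-SVP to B3LYP/6-31G(d)//B3LYP-D3(BJ)/def2-SVP, in electronic energy in the gas phase, raises the barrier, counted from the separated molecules, by 5.3 kcal/mol. Likewise, going from B3LYP-D3(BJ)/def2-SVP to ωB97X-D/6-311+G(d,p)//B3LYP-D3(BJ)/def2-SVP, in electronic energy in the gas phase, raises the barrier, counted from the separated molecules, by 4.7 kcal/mol, and going from B3LYP-D3(BJ)/def2-SVP to ωB97X-D/def2-TZVP//B3LYP-D3(BJ)/def2-SVP, in electronic energy in the gas phase, raises the barrier, counted from the separated molecules, by 5.9 kcal/mol.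

What does a surrounding continuum do to the barrier? Going from the gas phase to a conductor-like polarizable continuum model of acetonitrile at B3LYP-D3(BJ)/def2-SVP, in electronic energy, raises the barrier, counted from the separated molecules, by 2.8 kcal/mol, and going from the gas phase to the SMD (solvation model based on density) continuum model of acetonitrile at B3LYP-D3(BJ)/def2-SVP, in electronic energy, raises the barrier, counted from the separated molecules, by 1.2 kcal/mol. With a second solvent, going from the gas phase to a conductor-like polarizable continuum model of toluene at B3LYP-D3(BJ)/def2-SVP, in electronic energy, raises the barrier, counted from the separated molecules, by 1.5 kcal/mol, while going from the gas phase to the SMD (solvation model based on density) continuum model of toluene at B3LYP-D3(BJ)/def2-SVP, in electronic energy, moves the barrier, counted from the separated molecules, by 0.8 kcal/mol, which counts as about the same.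

The step ends in `CCN1CN=C(C(=O)OC)O1`. The step has a reaction energy in electronic energy between the minima at the two ends of the path at B3LYP-D3(BJ)/def2-SVP in the gas phase that comes to -16.7 kcal/mol. It also has a reaction energy in electronic energy between the minima at the two ends of the path at ωB97M-V/def2-TZVP//B3LYP-D3(BJ)/def2-SVP in the gas phase that comes to -19.8 kcal/mol.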